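Two azides meet one alkyne here, and the drawn structures already fix what varies. The cyanomethyl member runs as `N#CC[N:7]=[N+:8]=[N-:1].COC(=O)C[C:6]#[CH:2]>>COC(=O)C[c:6]1[n:7](CC#N)[n:8][n:1][cH:2]1`. The vinyl member keeps the alkyne `[CH:2]#[C:6]CC(=O)OC` and replaces the azide `N#CC[N:7]=[N+:8]=[N-:1]` by `C=C[N:7]=[N+:8]=[N-:1]`, giving `C=C[n:7]1[n:8][n:1][cH:2][c:6]1CC(=O)OC`. In the alkyne, C2 carries a hydrogen and C6 carries the methylene of the methyl ester chain. In the azide, N1 is the terminal nitrogen, N8 the central one, and N7 bears the group that varies. N7-C6 forms and N1-C2 forms, so the change sits directly on an atom that gains a bond. In the cyanomethyl member a methylene stands between N7 and the cyano group. In the vinyl member the carbon-carbon double bond is attached to N7 directly. Each product is a ring of five atoms, three nitrogens and two carbons.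

The forecaster reasoned that the cyano group would pull on the azide inductively, and that the saturated carbon would damp the pull. It reasoned that direct conjugation through N7 would spread the dipole's orbitals over a longer pi system and narrow its frontier gap. Such a dipole should engage the alkyne more readily on both fronts. The forecaster judged that this conjugation would outweigh the damped inductive pull. The forecaster expected a lower barrier for the vinyl member and expected a gap of a definite size between the two.

The setting, unless another is named: electronic energy, ωB97M-V/def2-TZVP//B3LYP-D3(BJ)/def2-SVP, the gas phase, with a barrier measured from the separated molecules. The blind forecast that the vinyl member would have the lower barrier does not hold: the barrier in electronic energy above the separated molecules at ωB97M-V/def2-TZVP//B3LYP-D3(BJ)/def2-SVP in the gas phase for the vinyl member, 18.3 kcal/mol, is higher than that for the cyanomethyl member, 15.7 kcal/mol. On the size of the gap, the blind forecast of 1.5 kcal/mol for the gap by which the vinyl member would lie below the other, both barriers taken in electronic energy above the separated molecules at ωB97M-V/def2-TZVP//B3LYP-D3(BJ)/def2-SVP in the gas phase, came out 4.1 kcal/mol too large. In the calculation, the barrier in electronic energy above the separated molecules at ωB97M-V/def2-TZVP//B3LYP-D3(BJ)/def2-SVP in the gas phase of the vinyl member lies 2.6 kcal/mol above that of the cyanomethyl member.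

The transition states come next. Bond orders are Wiberg bond orders in the IAO basis, at B3LYP-D3(BJ)/def2-SVP. The change on N7 directs attention to N7-C6, and then to N1-C2. Taking these two bonds in turn at the saddle point, the two members are about the same in the mean share of their change in bond order that the two forming bonds have made, the share of its change in bond order that N7-C6 has made, the share of its change in bond order that N1-C2 has made and the synchronicity, all at the transition state. On position along the path, the transition state is early in both members.

The step ends at the ring products, where the reaction energy in electronic energy between the separate, relaxed molecules of the two sides at ωB97M-V/def2-TZVP//B3LYP-D3(BJ)/def2-SVP in the gas phase for the vinyl member, -73.2 kcal/mol, is higher than that for the cyanomethyl member, -78.2 kcal/mol. The two barriers can also be read in a second setting, where the barrier in electronic energy above the separated molecules at B3LYP-D3(BJ)/def2-SVP in the gas phase for the vinyl member, 11.3 kcal/mol, is higher than that for the cyanomethyl member, 8.7 kcal/mol.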